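`CC[C@H](C(=O)NS(C)(=O)=O)N1C(=O)/C(=C\c2o[c:5](-c3ccc(Cl)c(Cl)c3)[cH:7][cH:9]2)NC1=S.[CH3:1]`

In the substrate, C7 is a furan ring carbon that bears one hydrogen. Its neighbours are C5, which carries a dichlorophenyl group and the ring oxygen, and C9, which bears one hydrogen. The ring carbon beyond C9 holds a methine link, double-bonded to a second ring that contains a thiocarbonyl group. The reaction as drawn is `CC[C@H](C(=O)NS(C)(=O)=O)N1C(=O)/C(=C\c2o[c:5](-c3ccc(Cl)c(Cl)c3)[cH:7][cH:9]2)NC1=S.[CH3:1]>>CC[C@H](C(=O)NS(C)(=O)=O)N1C(=O)/C(=C\C2=[CH:9][C@@H:7]([CH3:1])[C:5](c3ccc(Cl)c(Cl)c3)O2)NC1=S`. This is an addition of a small carbon radical to a carbon of a five-membered aromatic ring. The new bond is C7-C1, to the carbon of the methyl radical. In the product, C7 bears the methyl group and one hydrogen, and C7-C5 and C9-C7 are drawn as single bonds. C9 is double-bonded to the ring carbon beyond it, and C5 is drawn as the radical carbon, between the dichlorophenyl group and the ring oxygen. How high is the barrier to this addition, and what number does it take when the kind of energy or the standard state changes? In what comes next, the zero is the separated molecules, the scale gas-phase electronic energy, save where noted. OrbMol v2, the neural network potential used, imitates ωB97M-V/def2-TZVPD; only one starting conformer was followed; the energy of the separated reactants was raised by four tenths of a kcal/mol, a correction fitted to DFT for this class. The calculation places the saddle point at a barrier of 7.8 kcal/mol, in electronic energy, above the separated molecules. Free energy assigns the same saddle point a barrier of 18.9 kcal/mol, in free energy (Grimme, 1 atm), above the separated molecules. The barrier, counted from the separated molecules, rises by 11.1 kcal/mol when free energy (Grimme, 1 atm) takes the place of electronic energy. A standard state names the fixed pressure of a gas or the fixed concentration of a dissolved species for which a free energy is quoted. With concentration as the standard state, the saddle point carries a barrier of 17.0 kcal/mol, in free energy (Grimme, 1 M), above the separated molecules. The barrier, counted from the separated molecules, rises by 9.2 kcal/mol when free energy (Grimme, 1 M) takes the place of electronic energy. The step has a -20.2 kcal/mol reaction energy, in electronic energy, between the minima at the two ends of the path.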